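In `CC(N)(C[CH2:8][CH2:3][OH:1])[C:9](O)=[O:2]>>CC1(N)C[CH2:8][C:9]1(O)[OH:2].[O:1]=[CH2:3]`, the bonds C8-C9 and O2-H1 have to be made, and the bonds C3-C8 and O1-H1 have to be broken. In this step, as in every member of its class, a carbon-carbon bond forms, a hydrogen-oxygen bond forms, a carbon-carbon bond breaks, a hydrogen-oxygen bond breaks, a carbon-oxygen single bond becomes a double bond and a carbon-oxygen double bond becomes a single bond; the members are steps that start from one molecule, all from two public data sets and recomputed here. Membership goes by the changing bonds and by which of them share an atom, not by what else the molecule bears; the largest member has 10 non-hydrogen atoms. The reactant `CC(N)(C[CH2:8][CH2:3][OH:1])[C:9](=[O:2])O` is an open-chain amino acid. Its quaternary carbon bears a methyl group, an amino group, the carboxylic acid group and a chain of three methylene units that ends in a primary alcohol. C9 is the carboxyl carbon: it carries the hydroxyl group, the doubly bonded O2 and the bond to the quaternary carbon. C3 is the methylene carbon at the end of the chain, bonded to C8 and to the alcohol oxygen O1, which bears H1. C8 is the middle methylene of the chain, with two hydrogens, joined to C3 on one side and to an unlabelled methylene on the other. The alcohol hydrogen H1 passes from O1 to O2; C9-O2 drops to a single bond and C3-O1 rises to a double bond. At the saddle point the reacting atoms C3, O1, H1, O2, C9 and C8 form a ring of six atoms. One product, `[CH2:3]=[O:1]`, is formaldehyde, made of C3, its two hydrogens and O1. The other, `CC1(N)C[CH2:8][C:9]1(O)[OH:2]`, has a new four-membered carbon ring, closed by C8-C9, and C9 now bears two hydroxyl groups, one of them O2 with the former H1. Electronic energies in the gas phase, barriers from the minimum at the reactant end of the path; both levels on geometries from B3LYP-D3(BJ)/def2-SVP. From B3LYP-D3(BJ)/def2-SVP to ωB97M-V/def2-TZVP this step's barrier goes from 75.3 kcal/mol to 80.6 kcal/mol: by +5.3 kcal/mol. The class's own record, 178 steps computed alike: a median move of +4.3 kcal/mol, eight of ten from +1.9 kcal/mol to +7.0 kcal/mol: this step lies inside that span. What carries over to a next step computed alike is the barrier at B3LYP-D3(BJ)/def2-SVP plus the class's median, with an allowance of 2.7 kcal/mol, as an estimate of the barrier at ωB97M-V/def2-TZVP: the sum lay that near in eight of ten or more of the steps counted. Left as it stands, this step's 75.3 kcal/mol at B3LYP-D3(BJ)/def2-SVP lies 5.3 kcal/mol from its barrier at ωB97M-V/def2-TZVP; once the median is added the distance is 1.0 kcal/mol (the sum: 79.6 kcal/mol): within the allowance. This step is itself among the 178 steps counted.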